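`CN(C)[C:5]([N-:2][N+:1]#[C:6]C)=[O:4]`

A methyl group sits on C6 and a dimethylamino group on C5 in the reaction as drawn: `CN(C)[C:5]([N-:2][N+:1]#[C:6]C)=[O:4]>>CN(C)[c:5]1[n:2][n:1][c:6](C)[o:4]1`. The step drawn here, read from left to right, is a ring closure of an N-acyl nitrile imine to a 1,3,4-oxadiazole. The reactant is an open chain with C6 triple-bonded to N1 at one end and the carbonyl group C5=O4 at the other. N1 bears a formal positive charge and N2 a formal negative charge, and the molecule is neutral overall. The product is a neutral molecule with a five-membered ring and no formal charges. The one new bond is C6-O4, which joins the carbonyl oxygen to the carbon at the chain's other end and closes the ring. No bond breaks as drawn, but the drawn bond orders change. C5-O4 drops to a single bond. N2-C5 rises to a double bond. C6-N1, triple in the reactant, is a double bond in the product. Geometries, harmonic frequencies and energies are all computed at B3LYP-D3(BJ)/def2-SVP in the gas phase; for both reaction energies the reactant side's energy is taken off the product side's: a difference between the reactant and the product, each at its lowest located minimum; the class is one in which one molecule becomes another. The correction of this step is +1.7 kcal/mol: its reaction energy is -23.1 kcal/mol in electronic energy and -21.4 kcal/mol with zero-point energy. With the count of molecules unchanged no vibration is won from free motion or lost to it; each vibration holds zero-point energy even at absolute zero, and the correction comes from how stiff the vibrations are on either side. Across all classes, over 14,077 computed steps in which one molecule becomes another (none larger than 26 non-hydrogen atoms), the middle one of the corrections is 0.0 kcal/mol; four in five stay between -0.9 kcal/mol and +1.8 kcal/mol; so a step of no known class is estimated by its electronic reaction energy unchanged, with 1.8 kcal/mol as the margin. In this one class 134 steps are counted: median correction +1.6 kcal/mol, four fifths of them between +1.5 kcal/mol and +1.9 kcal/mol; the step told here stands inside that range. The finer rule puts the reaction energy with zero-point energy of a further step of the class at its electronic reaction energy plus 1.6 kcal/mol, margin 0.3 kcal/mol, that range's farthest reach from its median; such a margin covers the correction alone and says nothing of how accurate either reaction energy is. On this step the coarser rule adds nothing: -23.1 kcal/mol against -21.4 kcal/mol computed, 1.7 kcal/mol apart, inside the coarser rule's margin of 1.8 kcal/mol. Worked with the class's median, -23.1 kcal/mol plus 1.6 kcal/mol comes to -21.5 kcal/mol, 0.1 kcal/mol from the computed -21.4 kcal/mol, inside the class's margin of 0.3 kcal/mol; the nearer estimate is the class's. On the same geometries the more reliable ωB97M-V/def2-TZVP gives this step an electronic reaction energy of -32.0 kcal/mol.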